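We begin at the reactant end of the path, and we put the reaction on the board as drawn: `[BH3-:7][NH3+:9].CC(C)(C)[C:4](C(F)(F)F)=[O:6]>>[BH2:7][NH2:9].CC(C)(C)[C@@H:4](C(F)(F)F)[OH:6]`. As drawn, from left to right, this step is a transfer of two hydrogens from an amine borane to a carbonyl group. On the left, `[BH3-:7][NH3+:9]` carries H9 on N9 and H7 on B7, and B7 and N9 are joined to each other. In `CC(C)(C)[C:4](=[O:6])C(F)(F)F`, C4 is the carbonyl carbon, double-bonded to O6, and it bears a tert-butyl group and a trifluoromethyl group. The right side holds `[BH2:7][NH2:9]`, with B7 and N9 bonded as before, and `CC(C)(C)[C@H:4]([OH:6])C(F)(F)F`, where C4 bears the former H7 and O6 bears the former H9.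

Reading across the arrow, we see H9 move from N9 to O6, and H7 move from B7 to C4. H9-O6 and H7-C4 form, and H9-N9 and B7-H7 break. C4-O6 drops to a single bond. Several things are open for us here: where the transition state lies, how high it stands, and how the bonds at H9 and H7 move against one another.

We need our terms on the board. By bond order is meant the Wiberg bond order in the IAO basis, by charge the IAO charge. Barriers are counted from the complex of the two partners; unless something else is named they are given in electronic energy, in the gas phase, at B3LYP-D3(BJ)/def2-SVP.

We look at H9 and H7 and at the four bonds they share: at 1% of the stretch of the path in which the bonds change the electronic energy at B3LYP-D3(BJ)/def2-SVP in the gas phase is 2.2 kcal/mol above the complex of the two partners, with H9-O6 at 1.77 Å (bond order 0.08), H7-C4 at 2.07 Å (0.06), H9-N9 at 1.04 Å (0.82), B7-H7 at 1.23 Å (0.89).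

Where does the transition state lie? The transition state comes at 45% of the stretch of the path in which the bonds change. And how far have the bond changes come there? Judged by how far the bond changes have come at the transition state, 33% on average (under 40% early, over 60% late), the transition state is early; the per cent of the stretch says where it lies on the way, which is another measure. How high does the path climb to reach it? The calculation gives a barrier in electronic energy above the complex of the two partners at B3LYP-D3(BJ)/def2-SVP in the gas phase that comes to 5.1 kcal/mol. Beside it we write a barrier in electronic energy above the complex of the two partners at ωB97M-V/def2-TZVP//B3LYP-D3(BJ)/def2-SVP in the gas phase that comes to 8.6 kcal/mol. The path runs in one stage.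

Now we take H9, which sits in two of the changing bonds. Do H9-O6 and H9-N9 change together or one after the other? Along the path H9-O6 and H9-N9 change together. Which of the two stands further along at the transition state? H9-O6 and H9-N9 are about equally far along at the transition state. And how do B7-H7 and H7-C4, the two bonds at H7, stand against H9-N9 at that point? B7-H7 is further along than H9-N9 at the transition state, and at the transition state, H7-C4 is further along than H9-N9.

Now we turn again to H9 and H7, and to their distances from N9 and B7: at 97% of the stretch of the path in which the bonds change the electronic energy at B3LYP-D3(BJ)/def2-SVP in the gas phase is 15.9 kcal/mol below the complex of the two partners, with H9-O6 at 0.98 Å (bond order 0.79), H7-C4 at 1.11 Å (0.85), H9-N9 at 1.91 Å (0.08), B7-H7 at 1.84 Å (0.08). The point at 97% of that stretch is not the path's end: its energy stands 7.1 kcal/mol above the minimum at the product end of the path. The calculation finds a -23.0 kcal/mol reaction energy in electronic energy between the minima at the two ends of the path at B3LYP-D3(BJ)/def2-SVP in the gas phase.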